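Start with what the forecaster could see: the two structures, the bonds that change, the level, the medium and the question put to it. What it could not see was any number from the calculation. You now get the same view, so take a look at the step as drawn: `Cl[C:4]1=[CH:2]C[CH:3]=[CH:6]1.CC/[CH:9]=[N:5]/C>>CC[C@@H:9]1[C@@H:3]2C[C@@H:2]([C:4](Cl)=[CH:6]2)[N:5]1C`.

As drawn, from left to right, this step is a hetero-Diels-Alder reaction of a diene with a heterodienophile.

Partner A is `Cl[C:4]1=[CH:2]C[CH:3]=[CH:6]1`, which bears C2, C3, C4 and C6, and partner B is `CC/[CH:9]=[N:5]/C`, which bears N5 and C9.

What can you read off the drawing? Partner A is a five-membered ring with chlorine on C4, and a methylene carbon links C2 and C3, the two ends of the diene. Partner B has an ethyl group on C9 and a methyl group on N5, with a double bond between those two atoms. Two new bonds form, C3-C9 and C2-N5. In the same step C6-C4 rises to a double bond, and C3-C6, C4-C2 and C9-N5 each drop to a single bond.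

How high should the barrier be? The forecaster reasoned that partner B was a neutral molecule with no acid to polarise it. It reasoned that a lone methyl group and a lone ethyl group gave no electron-withdrawing help to lower its acceptor level. The forecaster thought that partner A would be reactive because its ring kept the diene ends in the right arrangement. It expected the chlorine on C4 to perturb the diene only slightly. It expected a barrier above that of an activated pair and below that of an unactivated olefin.

What about the lengths? The forecaster reasoned that C3-C9 would be the more advanced bond, since C9 was the more electrophilic end of partner B and carbon-carbon overlap was better at long range. It reasoned that C2-N5 would lag because the nitrogen lone pair would repel the diene end. It expected an asynchronous transition state with C2-N5 the longer of the two. The forecaster concluded that the transition state would be central, since one bond would be fairly advanced and the other still long.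

Now to the calculation, and to the shape of the path. The path runs in one stage, and the transition state has a single imaginary frequency of 499i cm-1. It is exo, and the reacting atoms form a ring of six.

How high is the climb? One convention comes first: energies are given in electronic energy at ωB97M-V/def2-TZVP//B3LYP-D3(BJ)/def2-SVP in the gas phase and a barrier is counted from the separated molecules, unless something else is named. The geometry level offers a 19.9 kcal/mol barrier above the separated molecules, in electronic energy at B3LYP-D3(BJ)/def2-SVP in the gas phase. The calculation then gives a 24.8 kcal/mol barrier above the separated molecules, in electronic energy at ωB97M-V/def2-TZVP//B3LYP-D3(BJ)/def2-SVP in the gas phase. The blind forecast of 29.0 kcal/mol for the barrier in electronic energy above the separated molecules at ωB97M-V/def2-TZVP//B3LYP-D3(BJ)/def2-SVP in the gas phase proved 4.2 kcal/mol too high.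

And the balance of the whole step? Next comes a -18.9 kcal/mol reaction energy between the separate, relaxed molecules of the two sides, in electronic energy at ωB97M-V/def2-TZVP//B3LYP-D3(BJ)/def2-SVP in the gas phase.

What does it cost the partners to reach the saddle geometry? The electronic distortion energy of partner A at B3LYP-D3(BJ)/def2-SVP in the gas phase, 21.7 kcal/mol, is larger than that of partner B, 17.7 kcal/mol. Set against that is an electronic interaction energy of -19.4 kcal/mol between the two distorted partners at the transition state at B3LYP-D3(BJ)/def2-SVP in the gas phase. Now the frontier orbitals, where the gap from the HOMO of partner A to the LUMO of partner B at B3LYP-D3(BJ)/def2-SVP, 6.2 eV, is larger than the gap from the HOMO of partner B to the LUMO of partner A at B3LYP-D3(BJ)/def2-SVP, 5.8 eV.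

Take the geometry bond by bond. The optimised structure has C3-C9 measuring 2.11 Å at the transition state. The forecast of 2.15 Å for C3-C9 proved 0.04 Å too long, which counts as a hit.

At the nitrogen end, the same structure has C2-N5 measuring 2.12 Å. The forecast of 2.45 Å for C2-N5 proved 0.33 Å too long. For scale, you can set beside these C3-C9 measuring 1.57 Å at the product end of the path and C2-N5 measuring 1.48 Å.

How far have the bonds come? For this question, the charges are IAO charges and the bond orders are of Wiberg's kind, in the IAO basis, at B3LYP-D3(BJ)/def2-SVP. The bond order of C3-C9 at the transition state, 0.44, and that of C2-N5, 0.39, are about the same. Inside the ring of partner A, the transition state has C6-C4 with a bond order of 1.40 at the transition state, C3-C6 with a bond order of 1.39 and C4-C2 with a bond order of 1.37. Across partner B lies C9-N5 with a bond order of 1.44. The two forming bonds have made 43% of their change in bond order on average, and the two bonds come with a synchronicity of 0.94 at the transition state.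

Where on the path does the saddle point sit? The blind forecast that the transition state would be central holds: this is a central transition state.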